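`C[N+:4](C)([CH2:8][CH3:6])[CH-:7][c:9]1ccc(Br)cc1`

Bonds to make and to break, H6-C7, H6-C6 and C8-N4: which is which in `C[N+:4](C)([CH2:8][CH3:6])[CH-:7][c:9]1ccc(Br)cc1>>[CH2:6]=[CH2:8].C[N:4](C)[CH2:7][c:9]1ccc(Br)cc1`?

The step drawn here, read from left to right, is an alpha',beta elimination of a free ammonium ylide over five centres, the ylide carbon taking the beta hydrogen, giving an alkene and a tertiary amine.

What stands on the left? One molecule, `[CH3:6][CH2:8][N+:4](C)(C)[CH-:7][c:9]1ccc(Br)cc1`, with a formal positive charge on N4 and a formal negative charge on the neighbouring C7. N4 carries two methyl groups and an ethyl group, whose methylene carbon is C8 and whose methyl carbon is C6, the carbon that holds H6. C7 carries one hydrogen and a para-bromophenyl ring, attached through C9.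

What stands on the right? Two molecules, `[CH2:6]=[CH2:8]` and `C[N:4](C)[CH2:7][c:9]1ccc(Br)cc1`. Ethene is built from C6 and C8, each of them a methylene end with two hydrogens. The tertiary amine holds N4, now neutral, and C7, now a methylene carbon: the former H6 stands on C7 beside the hydrogen that C7 already carried.

Which bonds are new and which are gone? H6-C7 forms, the one new bond between atoms that were apart on the left. H6-C6 breaks, and C8-N4 breaks as well, which parts the two-carbon unit from N4. C6-C8 rises to a double bond. Neither molecule on the right carries a formal charge.

Both reaction energies are taken between the separate, relaxed molecules of the two sides, the reactant side's energy being taken off the product side's; everything here is at B3LYP-D3(BJ)/def2-SVP in the gas phase, the geometries and harmonic frequencies too; throughout this class one molecule becomes two. The electronic reaction energy of this step, -25.9 kcal/mol, becomes -29.4 kcal/mol with zero-point energy: the correction amounts to -3.5 kcal/mol. The correction is a change in zero-point energy, the energy that every vibration keeps even at absolute zero: one molecule ends as two, so some vibrations have turned into free motion, and the product side holds less zero-point energy.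

Class aside, over 8,144 computed steps in which one molecule becomes two, none larger than 24 non-hydrogen atoms, the corrections centre on a median of -3.8 kcal/mol, with four in five between -5.0 kcal/mol and -2.4 kcal/mol; so a step of no known class is estimated by its electronic reaction energy less 3.8 kcal/mol, with 1.4 kcal/mol as the margin. In this one class 34 steps are counted: median correction -3.4 kcal/mol, four fifths of them between -3.7 kcal/mol and -3.0 kcal/mol; the step told here stands inside that range. The finer rule puts the reaction energy with zero-point energy of a further step of the class at its electronic reaction energy less 3.4 kcal/mol, margin 0.4 kcal/mol (how far that range reaches from its median); a margin here is on the correction alone, not on the reaction energy's own accuracy.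

On this step, by the count of molecules alone, -25.9 kcal/mol less 3.8 kcal/mol gives -29.7 kcal/mol, 0.3 kcal/mol from the computed -29.4 kcal/mol: inside the count's margin of 1.4 kcal/mol. The class's rule on this step: -25.9 kcal/mol less 3.4 kcal/mol gives -29.3 kcal/mol, 0.1 kcal/mol from the computed -29.4 kcal/mol, inside the class's margin of 0.4 kcal/mol; of the two the class's rule lands nearer.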